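The ring of atoms in which the bonds change comes straight out of the drawn reaction: `FC(F)(F)[C:1]#[N+:2][O-:9].CC[C:6](C)=[CH2:4]>>CC[C@@:6]1(C)[O:9][N:2]=[C:1](C(F)(F)F)[CH2:4]1`. At the saddle point the reacting atoms C1, N2, O9, C6 and C4 form a ring of five. Walking round it: C1, N2 and O9 come from one reactant, C6 and C4 from the other, and the ring is shut by the two new bonds, C1-C4 and O9-C6.

Now the reactants one at a time. The nitrile oxide `[O-:9][N+:2]#[C:1]C(F)(F)F` has C1 carrying the trifluoromethyl group, C1 triple-bonded to N2, and N2 single-bonded to O9; as drawn, N2 bears a formal plus charge and O9 a formal minus charge. The alkene `[CH2:4]=[C:6](C)CC` has a methylene end, C4, double-bonded to C6, and C6 carries a methyl and an ethyl group.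

Which end meets which? The product side says it: C1 is bonded to the methylene C4, and O9 is bonded to C6, the carbon with the two alkyl groups. In the product `CC[C@:6]1(C)[CH2:4][C:1](C(F)(F)F)=[N:2][O:9]1`, C1 is double-bonded to N2, O9 and N2 stay joined by a single line, C4 and C6 are singly bonded, and the formal charges are gone. The trifluoromethyl group stays on C1, and the methyl and ethyl groups stay on C6, which now carries four different groups and is drawn as one enantiomer. All of this happens in the same step, so there is one barrier to ask about: how high is it?

Each number in a solvent rests on single points at the gas-phase geometries, in electronic energy at B3LYP-D3(BJ)/def2-SVP, and is set against the gas phase; the barrier is counted from the complex of the two partners; up to 0.5 kcal/mol counts as about the same. For this step the calculation finds a barrier of 11.3 kcal/mol in the gas phase. With the conductor-like model, acetonitrile lowers the barrier by 0.2 kcal/mol; toluene lowers it by 0.1 kcal/mol: both count as about the same as in the gas phase. With SMD, acetonitrile raises the barrier by 0.1 kcal/mol; toluene raises it by 0.3 kcal/mol: both count as about the same as in the gas phase. Of the ring carbons in the product, C4 alone still bears hydrogens. For each solvent the two continuum models, the conductor-like one and SMD, give barriers within 0.5 kcal/mol of each other. By charge is meant the IAO charge. The labelled atoms are C1, the carbon bearing the trifluoromethyl group, N2 and O9, the nitrogen and oxygen of the nitrile oxide, and C4 and C6, the methylene carbon and the substituted carbon of the alkene; at them C1-C4 forms, O9-C6 forms, C1-N2 drops to a double bond and C4-C6 drops to a single bond. The labelled atoms bear about as much charge, whatever its sign, at the transition state as at the reactant end of the path. Of every 100 steps computed alike whose labelled atoms bear about as much charge, signs aside, at the transition state, acetonitrile in the conductor-like model lowers the barrier in 51, leaves it about the same in 33 and raises it in 16: this step is one of the 33 with about the same barrier; in SMD acetonitrile leaves this step's barrier about the same.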